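The cation `CO[C+]([CH:1]=[CH2:9])[C:8](Cl)=[CH2:4]` has a methoxy group on the carbon that links its two arms. One arm runs through C1, which bears a hydrogen, to the methylene end C9; the other runs through C8, which bears chlorine, to the methylene end C4. The step as drawn is `CO[C+]([CH:1]=[CH2:9])[C:8](Cl)=[CH2:4]>>COC1=[C:8](Cl)[CH2:4][CH2:9][CH+:1]1`. As drawn, from left to right, this step is a 4 pi electrocyclic ring closure of a pentadienyl cation. The atoms that must join, C9 and C4, carry hydrogens and no other group, and the chlorine stands next to C4 on C8. The methoxy carbon stays bonded to both C1 and C8. The product `COC1=[C:8](Cl)[CH2:4][CH2:9][CH+:1]1` contains a five-membered ring, with the methoxy group and the chlorine on the two carbons of its double bond. To get there, C9-C4 forms, C9-C1 drops to a single bond and C8-C4 drops to a single bond.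

How long is the new bond at the saddle point, how far has it come by then, and where does that point lie between the two ends of the path? Does electron density collect on C9 and C4 as they meet?

The optimised saddle point has C9-C4 measuring 2.19 Å at the transition state, and the finished ring has C9-C4 measuring 1.54 Å at the product end of the path. The bond orders are of Wiberg's kind, in the IAO basis and the charges are IAO charges. The saddle point carries C9-C4 with a bond order of 0.39 at the transition state, beside C9-C1 with a bond order of 1.45 and C8-C4 with a bond order of 1.45. C9-C4 has made 37% of its change in bond order, and this is an early transition state. Along the path the bonds change in one stage. The calculation finds a charge of -0.14 e on C9 at the reactant end of the path, then a charge of -0.16 e on C9 at the transition state. The partner end has a charge of -0.18 e on C4 at the reactant end of the path, then a charge of -0.20 e on C4 at the transition state.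

How high is the climb to this point, and where does the step end? The level is B3LYP-D3(BJ)/def2-SVP in the gas phase and the energies are given in electronic energy, unless something else is named; a barrier is counted from the reactant at its lowest located minimum. The climb comes out as a barrier of 14.6 kcal/mol in electronic energy above the reactant at its lowest located minimum at B3LYP-D3(BJ)/def2-SVP in the gas phase. The step ends with a reaction energy of -14.7 kcal/mol in electronic energy between the separate, relaxed molecules of the two sides at B3LYP-D3(BJ)/def2-SVP in the gas phase.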